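Problem as set. Take the step `O[C:7]#[C:1][CH2:3][NH2:5]>>[H]/[O+]=[C-:7]\[CH:1]=[CH:3]/[NH2:5]`, in which one hydrogen changes carbon within a single molecule. How high is the barrier, and where does the transition state lie between the two sides? The convention for the answer: barriers are counted from the reactant as the data set optimised it on its own; unless something else is named they are given in electronic energy, in the gas phase, at B3LYP-D3/TZVP. The RGD1 data set gives the energies, at B3LYP-D3/TZVP; ours, on the set's geometries, are the bond orders and charges, at B3LYP-D3(BJ)/def2-SVP; the set assigned the saddle point to this reaction with a trained classifier, and it reports no path followed from it at a DFT level. The data set lists this step in the opposite direction: the side told here as the reactant is the one that it lists as the product, and the barrier told here is counted from the data set's own energies of the saddle point and of that side.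

Solution, structures first. The reactant `[NH2:5][CH2:3][C:1]#[C:7]O` is a short chain: the amino nitrogen N5 sits on C3, C3 carries H3 and is bonded to C1, and C1 is triply bonded to C7, which bears the hydroxyl group. The product `[H]/[O+]=[C-:7]\[CH:1]=[CH:3]/[NH2:5]` has the same chain of heavy atoms. What differs is the hydrogen. C3-H3 breaks and C1-H3 forms. C3 and C1 are neighbours, so this is a shift of a hydrogen between adjacent carbons, and the reacting atoms C3, H3 and C1 form a ring of three atoms at the saddle point. In the drawing C3-C1 rises to a double bond, C7-C1 drops from a triple to a single bond, the bond from C7 to oxygen rises to a double bond, and C7 is left with two neighbours and a formal negative charge next to a positively charged oxygen.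

Question one: how high is the barrier? The forecaster reasoned that trading a triple bond and a carbon-hydrogen bond for a divalent carbon should be costly. It thought the hydroxyl oxygen and the amino group would both ease the cost somewhat, and it expected the barrier to stay very large all the same. The calculation gives a 55.7 kcal/mol barrier in electronic energy at B3LYP-D3/TZVP in the gas phase (above the reactant as the data set optimised it on its own). On the barrier: the blind forecast of 58.0 kcal/mol for the barrier in electronic energy at B3LYP-D3/TZVP in the gas phase (above the reactant as the data set optimised it on its own) was 2.3 kcal/mol too high.

Worth noting next to it are the two sides themselves. The calculation gives a reaction energy of -2.0 kcal/mol in electronic energy at B3LYP-D3/TZVP in the gas phase (between the molecules of the two sides, each as the data set optimised it on its own). For the way back it gives a reverse barrier in electronic energy at B3LYP-D3/TZVP in the gas phase (above the product as the data set optimised it on its own) that comes to 57.7 kcal/mol.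

Question two: what does the three-membered arrangement look like? The forecaster pictured H3 bridging the two carbons with both partial bonds stretched. It expected the two distances to be roughly alike, and it expected the forming one to be slightly the shorter. The saddle point shows 1.44 Å for C3-H3 and 1.33 Å for C1-H3 at the transition state. On the breaking bond: the forecast of 1.38 Å for C3-H3 was 0.06 Å too short, which counts as a hit. On the forming bond: the forecast of 1.32 Å for C1-H3 was 0.01 Å too short, which counts as a hit.

Question three: how far have the bonds changed at the saddle point? A note on definitions before any of these numbers: charges are IAO charges and bond orders are Wiberg bond orders in the IAO basis, at B3LYP-D3(BJ)/def2-SVP on the data set's geometries. For the hydrogen the calculation gives a C3-H3 bond order of 0.41 at the transition state and a C1-H3 bond order of 0.42. As shares of each bond's change: C3-H3 has made 56% of its change in bond order, and C1-H3 has made 45% of its change in bond order. On the pair: the two forming and breaking bonds have made 50% of their change in bond order on average. That answers the second part of the problem: this is a central transition state.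

The carbon chain responds as well. The calculation gives a C7-C1 bond order of 2.04 at the transition state, a C3-C1 bond order of 1.19 and a C3-N5 bond order of 1.23. The last of these is a bond that is drawn single on both sides, so it is one to remember when reading only the drawing. For the three ring atoms the calculation gives a charge of -0.26 e on C1, a charge of 0.13 e on H3 and a charge of 0.01 e on C3.

Answer: a barrier of 55.7 kcal/mol in electronic energy at B3LYP-D3/TZVP in the gas phase (above the reactant as the data set optimised it on its own); a central transition state.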